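Look at one small ring with two ways to open, and begin at the fork. You start from a four-membered ring that carries a ketone, a methyl group and an aryl group, and both paths open that ring through the same changes of bonding. Here is the Z-alkene path: `CC(=O)c1ccc([C:3]2=[CH:9][C:1](=O)[C@@H:5]2C)cc1>>CC(=O)c1ccc(/[C:3]([CH:9]=[C:1]=O)=[CH:5]\C)cc1`. And here is the E-alkene path: `CC(=O)c1ccc([C:3]2=[CH:9][C:1](=O)[C@H:5]2C)cc1>>CC(=O)c1ccc(/[C:3]([CH:9]=[C:1]=O)=[CH:5]/C)cc1`. The two drawings of the starting ring are mirror images, but the hand is arbitrary, and either enantiomer can take either path.

Walk round the ring with the labels. C1 is the carbonyl carbon, C9 carries one hydrogen, C3 carries the aryl ring with its acetyl group, and C5 carries the methyl group. C3 and C9 share the ring's double bond.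

What happens to these atoms? C1-C5 breaks. C1-C9 rises to a double bond, C3-C5 rises to a double bond, and C9-C3 drops to a single bond. C1 now has double bonds on both sides, to C9 and to its oxygen, and the closed ring has become an open chain with a ketene end.

So where do the two paths part? They part in the name of the alkene, and in nothing that the list of bonds can tell you. Look at the new double bond C3-C5. One end holds the methyl group, and the other end holds the aryl ring and C9. Those groups can stand in two arrangements across the double bond, and each path delivers one of them, the Z-alkene or the E-alkene.

That leaves three open questions for you. How high is the barrier on each path? Do the two saddle points differ in how far the breaking bond has gone? Do the two open chains differ in energy?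

Take the saddle points now. You need a measure for the progress of a bond, and here the bond orders are of Wiberg's kind, in the IAO basis, at B3LYP-D3(BJ)/def2-SVP. Where does each saddle point stand between the closed ring and the open chain? The transition state is central in both paths.

Now the heights. For every energy from here on, the level is ωB97M-V/def2-TZVP//B3LYP-D3(BJ)/def2-SVP in the gas phase and the energies are given in electronic energy, unless something else is named; a barrier is counted from the reactant at its lowest located minimum. Set the two paths side by side, and from the Z-alkene path to the E-alkene path the barrier in electronic energy above the reactant at its lowest located minimum at ωB97M-V/def2-TZVP//B3LYP-D3(BJ)/def2-SVP in the gas phase goes up by 3.5 kcal/mol, from 27.9 kcal/mol to 31.4 kcal/mol. For the fork you began with, the Z-alkene path is favoured over the E-alkene path, of the paths computed.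

What sets the two saddle points apart? Begin with the bond that breaks. The two paths are about the same in the C1-C5 distance and the share of its change in bond order that C1-C5 has made, all at the transition state.

Then turn to the ends of the two paths. The open chains differ in the arrangement across one double bond, and you can now ask what that means for their energies. The reaction energy in electronic energy between the separate, relaxed molecules of the two sides at ωB97M-V/def2-TZVP//B3LYP-D3(BJ)/def2-SVP in the gas phase on the Z-alkene path, 1.4 kcal/mol, and that on the E-alkene path, 1.3 kcal/mol, are about the same.

One more pair of barriers belongs beside the first pair, from the method that produced the geometries. There, the barrier in electronic energy above the reactant at its lowest located minimum at B3LYP-D3(BJ)/def2-SVP in the gas phase on the Z-alkene path, 25.1 kcal/mol, is lower than that on the E-alkene path, 28.5 kcal/mol.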